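In the reaction `CC(=O)[C:7]#[N+:5][N-:2]C.N#C[C:1]#[CH:9]>>CC(=O)[c:7]1[n:5][n:2](C)[c:1](C#N)[cH:9]1`, an acetyl group sits on C7 and a methyl group on N2, while N5, which stands between them, bears no substituent. C7 is joined to N5 by a triple bond and N5 to N2 by a single bond. N5 carries a formal positive charge and N2 a formal negative charge. This makes `C[N-:2][N+:5]#[C:7]C(C)=O` a nitrile imine, with C7 and N2 as the two ends of a chain of three atoms. The other partner, `[CH:9]#[C:1]C#N`, is a terminal alkyne: C1 carries a cyano group, C9 carries a hydrogen, and a triple bond joins the two carbons. The chain brings three atoms and the alkyne brings two, so a ring of five atoms can close.

The product `CC(=O)[c:7]1[cH:9][c:1](C#N)[n:2](C)[n:5]1` shows which end goes to which carbon. C7 bonds to C9, the carbon with the hydrogen, and N2 bonds to C1, the carbon with the cyano group. Two bonds form, C7-C9 and N2-C1, and nothing leaves: every atom of both partners is found in the product. Its pyrazole ring runs through C7, N5, N2, C1 and C9, and C9 closes it by its bond to C7. The drawn triple bond C7-N5 drops to a double bond, and C9-C1 likewise drops to a double bond. The acetyl and cyano groups stay on their carbons, the methyl group stays on N2, and the product as drawn carries no formal charges. At the saddle point the reacting atoms form a ring of five atoms. How high is the barrier of this step?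

Each number in a solvent rests on single points at the gas-phase geometries, in electronic energy at B3LYP-D3(BJ)/def2-SVP, and is set against the gas phase; the barrier is counted from the complex of the two partners; up to 0.5 kcal/mol counts as about the same. The calculation gives this step a barrier of 6.9 kcal/mol in the gas phase. For acetonitrile, the conductor-like model lowers the barrier by 0.3 kcal/mol; SMD lowers it by 0.4 kcal/mol: both count as about the same as in the gas phase. For toluene, the conductor-like model lowers the barrier by 0.2 kcal/mol; SMD lowers it by 0.1 kcal/mol: both count as about the same as in the gas phase. In the conductor-like model the barrier comes out about the same in acetonitrile and in toluene: 0.1 kcal/mol apart. By charge is meant the IAO charge. The labelled atoms are C7, N5 and N2 of the nitrile imine and C1 and C9 of the alkyne; C7-C9 and N2-C1 form at them, and C7-N5 and C9-C1 each drop to a double bond. The labelled atoms bear 0.15 e less charge, whatever its sign, at the transition state than at the reactant end of the path. In every 100 steps computed alike whose labelled atoms bear over 0.10 e less charge, signs aside, at the transition state, acetonitrile in the conductor-like model lowers the barrier in 31, raises it in 32 and leaves it about the same in 37: this step belongs to the 37 with about the same barrier; in SMD acetonitrile leaves this step's barrier about the same.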